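Look at the two molecules with me before any number appears. In `Br[C:1]#[N+:2][O-:6]` the carbon C1 carries a bromine, N2 bears the formal positive charge and O6 the formal negative one. In `COC(=O)[C:4]#[C:7]C(F)(F)F` the triple bond C7-C4 has a methyl ester group on C4 and a trifluoromethyl group on C7. The ring compound that comes out is `COC(=O)[c:4]1[o:6][n:2][c:1](Br)[c:7]1C(F)(F)F`.

Which bonds must be made? C1-C7 forms and O6-C4 forms, and the ring drawn in that compound holds five atoms. The bromine stays on C1, next to the trifluoromethyl group on C7, while the ester group on C4 sits next to O6.

How high is the saddle point, and what do you mean when you say "the barrier"? You need a convention before you can answer: the level is ωB97M-V/def2-TZVP//B3LYP-D3(BJ)/def2-SVP in the gas phase and the energies are given in electronic energy, unless something else is named; a barrier is counted from the separated molecules.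

On that footing the calculation finds a barrier in electronic energy above the separated molecules at ωB97M-V/def2-TZVP//B3LYP-D3(BJ)/def2-SVP in the gas phase that comes to 8.2 kcal/mol. Now you walk along the kinds of energy. What does the zero-point energy do? Here going from electronic energy to electronic energy with zero-point energy at B3LYP-D3(BJ)/def2-SVP in the gas phase moves the barrier, counted from the separated molecules, by 0.4 kcal/mol, which counts as about the same. And the thermal terms? Next, going from electronic energy to enthalpy at B3LYP-D3(BJ)/def2-SVP in the gas phase moves the barrier, counted from the separated molecules, by 0.3 kcal/mol, which counts as about the same.

Then comes the free energy. The free energy of activation is the difference in free energy between the transition state and the starting point from which you count, with the enthalpy and the entropy term at the chosen temperature both included. For this step, going from electronic energy to free energy (harmonic, 1 atm) at B3LYP-D3(BJ)/def2-SVP in the gas phase raises the barrier, counted from the separated molecules, by 14.1 kcal/mol. The computed result is a barrier in free energy (harmonic, 1 atm) above the separated molecules at ωB97M-V/def2-TZVP//B3LYP-D3(BJ)/def2-SVP in the gas phase that comes to 22.3 kcal/mol.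

What if the low vibrational modes are handled after Grimme? You then obtain a barrier in free energy (low modes after Grimme, 1 atm) above the separated molecules at ωB97M-V/def2-TZVP//B3LYP-D3(BJ)/def2-SVP in the gas phase that comes to 21.9 kcal/mol.

One choice remains, the standard state. With the harmonic treatment kept, you arrive at a barrier in free energy (harmonic, 1 M) above the separated molecules at ωB97M-V/def2-TZVP//B3LYP-D3(BJ)/def2-SVP in the gas phase that comes to 20.4 kcal/mol.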